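The question is what happens along the path of `COc1ccc([C:6]2=[CH:7][C:5](=[O:1])[C:8](=[O:4])[N:10]2C)cc1>>COc1ccc(/[C:6]([CH:7]=[C:5]=[O:1])=[N:10]\C)cc1.[C-:8]#[O+:4]`, and how high its barrier stands.

Start with the groups as drawn. The reactant holds a five-membered ring. Its members are N10, C6, C7, C5 and C8. C8 carries O4 and sits between C5 and N10. C5 carries O1 and is joined to C7. N10 carries a methyl group, and C6 carries the methoxyphenyl group and a double bond to C7. Two bonds break, N10-C8 and C8-C5, so C8 leaves the ring with O4 as carbon monoxide. In the drawn product N10-C6 rises to a double bond, C5-C7 rises to a double bond, C8-O4 rises to a triple bond, and C7-C6 drops to a single bond. As drawn, from left to right, this step is a loss of carbon monoxide from a pyrrole-2,3-dione to an imidoylketene.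

The forecaster reasoned that C8-C5 should be the weak link of the ring, since it would join two carbonyl carbons with nothing to stabilise it. It argued that N10-C8 would resist, because the lone pair of N10 would be delocalised toward O4. The forecaster expected C8-C5 to stretch first and N10-C8 to let go only then, and it concluded that the path would run in two stages. The forecaster judged that the step would cost a moderate amount of energy, and it concluded that the transition state should be central. The forecaster inferred the height of the barrier from the same two bonds: a weak link that should go first and a bond to N10 that should resist.

Now to the calculation. What follows is electronic energy at B3LYP-D3(BJ)/def2-SVP in the gas phase wherever nothing else is named, with each barrier counted from the minimum at the reactant end of the path. Bond orders are Wiberg bond orders in the IAO basis. The two ring bonds at C8 are the ones to follow along the path.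

Look at these two bonds on the climb: 24% into the stretch of the path in which the bonds change, the electronic energy at B3LYP-D3(BJ)/def2-SVP in the gas phase stands at 28.6 kcal/mol above the minimum at the reactant end of the path; N10-C8 is 1.62 Å long (bond order 0.84), C8-C5 is 1.95 Å long (0.62).

Where along the path is each of N10-C8 and C8-C5 half changed? N10-C8 is half changed at 39% of the stretch of the path in which the bonds change, and C8-C5 is half changed at 40% of that stretch. On the sequence of these two bonds: the blind forecast that C8-C5 would change before N10-C8 along the path stays open: the calculation does not settle it. The forecast that the path would run in two stages does not hold: along the path the bonds change in one stage.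

Where does the transition state lie? The transition state comes at 58% of the stretch of the path in which the bonds change. As for its position, the blind forecast that the transition state would be central does not hold: judged by how far the bond changes have come, the transition state is late.

How high is that point? The calculation gives there a barrier in electronic energy above the minimum at the reactant end of the path at B3LYP-D3(BJ)/def2-SVP in the gas phase that comes to 46.0 kcal/mol. Beside it stands a barrier in electronic energy above the minimum at the reactant end of the path at ωB97M-V/def2-TZVP//B3LYP-D3(BJ)/def2-SVP in the gas phase that comes to 43.7 kcal/mol. The blind forecast of 35.0 kcal/mol for the barrier in electronic energy above the minimum at the reactant end of the path at B3LYP-D3(BJ)/def2-SVP in the gas phase lies 11.0 kcal/mol under the calculated value.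

Return to C8 and its two neighbours: 98% into the stretch of the path in which the bonds change, the electronic energy at B3LYP-D3(BJ)/def2-SVP in the gas phase stands at 42.4 kcal/mol above the minimum at the reactant end of the path; N10-C8 is 2.49 Å long (bond order 0.12), C8-C5 is 2.85 Å long (0.03). At 98% of that stretch the path is not yet at its end: the energy there lies 3.3 kcal/mol above the minimum at the product end of the path. The step has a 39.1 kcal/mol reaction energy in electronic energy between the minima at the two ends of the path at B3LYP-D3(BJ)/def2-SVP in the gas phase. On the same geometries the more reliable ωB97M-V/def2-TZVP gives this step a reaction energy of +30.0 kcal/mol.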